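`[CH2:2]=[N+:6]=[N-:4].C[C:3](C=O)=[CH2:9]`

Diazomethane, `[CH2:2]=[N+:6]=[N-:4]`, adds across the carbon-carbon double bond of an alkene whose C3 carries a methyl group and a second group, while C9 is a bare methylene end. In the formyl member that second group is a formyl group, as in `[CH2:9]=[C:3](C)C=O`; in the nitro member it is a nitro group, as in `[CH2:9]=[C:3](C)[N+](=O)[O-]`. Nothing else differs between the two. C2 of the dipole bonds to C3 and N4 bonds to C9, so a five-membered ring closes. C2-N6 and C3-C9 each drop to a single bond. The varied group therefore sits directly on an atom that gains a bond.

The forecaster thought that diazomethane would act as a nucleophilic dipole. It reasoned that the barrier would depend mainly on how low the empty orbital of the alkene lay and on how much charge could pass into the group on C3. The forecaster judged the nitro group to be the stronger acceptor. The forecaster thought that the s-trans formyl group would keep its full conjugation but still fall short of the nitro group. Against this, the forecaster reasoned that the oxygen atoms of the nitro group and the methyl group at C3 would take back part of that gain. The forecaster concluded that the nitro member would have the lower barrier, and it reasoned its way to a figure for the gap.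

The level is ωB97M-V/def2-TZVP//B3LYP-D3(BJ)/def2-SVP in the gas phase and the energies are given in electronic energy, unless something else is named; a barrier is counted from the separated molecules. On the direction of the effect, the blind forecast that the nitro member would have the lower barrier holds: the barrier in electronic energy above the separated molecules at ωB97M-V/def2-TZVP//B3LYP-D3(BJ)/def2-SVP in the gas phase for the formyl member, 15.2 kcal/mol, is higher than that for the nitro member, 13.1 kcal/mol. The blind forecast of 2.0 kcal/mol for the gap by which the nitro member would lie below the other, both barriers taken in electronic energy above the separated molecules at ωB97M-V/def2-TZVP//B3LYP-D3(BJ)/def2-SVP in the gas phase, came out 0.1 kcal/mol too small, which counts as a hit. In the calculation, the barrier in electronic energy above the separated molecules at ωB97M-V/def2-TZVP//B3LYP-D3(BJ)/def2-SVP in the gas phase of the formyl member lies 2.1 kcal/mol above that of the nitro member.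

By bond order is meant the Wiberg bond order in the IAO basis, by charge the IAO charge, at B3LYP-D3(BJ)/def2-SVP. The varied group stands on C3. The two bonds to look at are C2-C3, at that atom, and N4-C9, at the methylene end. N4-C9 and C2-C3 are about equally far along at the transition state of the formyl member, and at the transition state of the nitro member, N4-C9 and C2-C3 are about equally far along. The transition state is early in both members. Across the pair, the two members are about the same in the share of its change in bond order that C2-C3 has made, the share of its change in bond order that N4-C9 has made, the charge on C2, the charge on N4 and the charge on C9, all at the transition state. On C3 itself, the charge on C3 at the transition state of the nitro member, 0.03 e, is more positive than that at the transition state of the formyl member, -0.04 e. The step ends at the ring products `CC1(C=O)CN=NC1` and `CC1([N+](=O)[O-])CN=NC1`, and the reaction energy in electronic energy between the separate, relaxed molecules of the two sides at ωB97M-V/def2-TZVP//B3LYP-D3(BJ)/def2-SVP in the gas phase for the nitro member, -38.3 kcal/mol, is lower than that for the formyl member, -34.7 kcal/mol. Finally, the barrier in electronic energy above the separated molecules at B3LYP-D3(BJ)/def2-SVP in the gas phase for the nitro member, 9.6 kcal/mol, is lower than that for the formyl member, 11.8 kcal/mol.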